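`C[C:6](=[C:7]=N)[NH:2][CH2:8]C`

Two bonds carry this step: C8-H8 breaks and C7-H8 forms. That much can be read from `C[C:6](=[C:7]=N)[NH:2][CH2:8]C>>[H]/N=[CH:7]/[C:6](C)=[NH+:2]\[CH-:8]C`. In the reactant `C[C:6](=[C:7]=N)[NH:2][CH2:8]C` the hydrogen H8 sits on C8, the carbon of the ethyl group that is bonded to N2. N2 is bonded to C6, and C6 is joined by a double bond to C7, the middle carbon of the cumulated unit that ends in nitrogen. In the product `[H]/N=[CH:7]/[C:6](C)=[NH+:2]\[CH-:8]C` the former H8 stands on C7, N2 carries a formal positive charge and C8 a formal negative one. C6-C7 drops to a single bond and N2-C6 rises to a double bond as drawn. At the saddle point the reacting atoms H8, C8, N2, C6 and C7 form a ring of five atoms.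

What has to be known next? How high is the climb for this hydrogen shift, and what does the product with its separated charges cost against the reactant? And how does each answer move when the level is changed while the geometries stay as they were found? A convention comes ahead of any number: energies are given in electronic energy at B3LYP-D3(BJ)/def2-SVP in the gas phase, unless something else is named, and a barrier is counted from the minimum at the reactant end of the path.

At the geometry's own level the calculation gives a 31.6 kcal/mol barrier in electronic energy above the minimum at the reactant end of the path at B3LYP-D3(BJ)/def2-SVP in the gas phase. For the product side it gives a reaction energy in electronic energy between the minima at the two ends of the path at B3LYP-D3(BJ)/def2-SVP in the gas phase that comes to 6.2 kcal/mol.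

What does the dispersion term contribute? With that term left out, the calculation gives a 32.2 kcal/mol barrier in electronic energy above the minimum at the reactant end of the path at B3LYP/def2-SVP//B3LYP-D3(BJ)/def2-SVP in the gas phase. As the calculation has it, at B3LYP-D3(BJ)/def2-SVP, in electronic energy, the D3(BJ) dispersion term moves the barrier, counted from the minimum at the reactant end of the path, by 0.6 kcal/mol, which counts as about the same. The reaction energy comes along as a reaction energy in electronic energy between the minima at the two ends of the path at B3LYP/def2-SVP//B3LYP-D3(BJ)/def2-SVP in the gas phase that comes to 6.4 kcal/mol.

Next in line is a single point at another level, for which the calculation gives a 38.3 kcal/mol barrier in electronic energy above the minimum at the reactant end of the path at M06-2X/def2-TZVP//B3LYP-D3(BJ)/def2-SVP in the gas phase. By the calculation, in electronic energy in the gas phase, the change from B3LYP-D3(BJ)/def2-SVP to M06-2X/def2-TZVP//B3LYP-D3(BJ)/def2-SVP raises the barrier, counted from the minimum at the reactant end of the path, by 6.6 kcal/mol. The product side appears as a reaction energy in electronic energy between the minima at the two ends of the path at M06-2X/def2-TZVP//B3LYP-D3(BJ)/def2-SVP in the gas phase that comes to 12.3 kcal/mol.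

What of the remaining level? There the calculation gives a 37.2 kcal/mol barrier in electronic energy above the minimum at the reactant end of the path at ωB97M-V/def2-TZVP//B3LYP-D3(BJ)/def2-SVP in the gas phase. With it comes a reaction energy in electronic energy between the minima at the two ends of the path at ωB97M-V/def2-TZVP//B3LYP-D3(BJ)/def2-SVP in the gas phase that comes to 14.3 kcal/mol. Against the geometry's own level, the calculation finds that in electronic energy in the gas phase, the change from B3LYP-D3(BJ)/def2-SVP to ωB97M-V/def2-TZVP//B3LYP-D3(BJ)/def2-SVP raises the barrier, counted from the minimum at the reactant end of the path, by 5.6 kcal/mol.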